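In `c1c(OC[CH:5]=[CH2:2])[c:7]cc(c1)Sc1c2c(c(cc1)O)cccc2>>[c:7]12[CH2:2][CH:5]COc1ccc(c2)Sc1ccc(c2c1cccc2)O`, the drawn structures show one bond that forms, C2-C7, and none that breaks. C2-C5 turns into a single bond. What happens here is an attack of an aryl radical on an allyl group that closes a six-membered ring.

Which groups sit on these atoms? C7 is a ring carbon with no hydrogen, and it carries the unpaired electron as drawn. One neighbour of C7 is the ring carbon bearing the ether oxygen, and the three-carbon allyl chain hangs from that oxygen. In that chain the oxygen-bound methylene joins C5, which bears one hydrogen, and C2 is the terminal methylene carbon. The sulfur sits on the same aryl ring and links it to a fused ring system that bears a hydroxy group. In the product, C5 carries the unpaired electron, and the oxygen-bound methylene, C5, C2 and C7 belong to the new ring.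

What length does C2-C5 have as a double bond? The drawn alkene shows C2-C5 of length 1.32 Å at the start of the path.

How close do C2 and C7 come at the transition state, and how far has C2-C5 stretched there? The computed structure has C2-C7 measuring 2.32 Å at the transition state, with C2-C5 at 1.35 Å at the saddle point.

And with the new ring closed, on the right of the arrow? The computation finds C2-C7 at 1.51 Å at the product end of the path, with C2-C5 at 1.48 Å at the end of the path.

How high is the barrier to this closure? For the energies, barriers start from the path's first minimum, as gas-phase electronic energy. Both geometries and energies were taken from OrbMol v2, which is a neural network potential. The closure faces a barrier that comes to 6.4 kcal/mol. The path was followed from a single starting conformer.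

Where does the step finish? It comes with a reaction energy that comes to -38.4 kcal/mol between the minima at either end. The potential was fitted to ωB97M-V in def2-TZVPD.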